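I start at the reactant end, with the step as drawn: `Clc1ccc([N:7]=[N+:3]=[N-:5])cc1.C[C:2](C(=O)C(F)(F)F)=[CH2:6]>>C[C@@:2]1(C(=O)C(F)(F)F)[N:5]=[N:3][N:7](c2ccc(Cl)cc2)[CH2:6]1`. The step drawn here, read from left to right, is a 1,3-dipolar cycloaddition of an azide to an alkene.

I take the azide. N7 carries the aryl ring, and that ring bears a chlorine atom across from N7. N3 stands in the middle of the nitrogen chain with a formal positive charge. N5 is the terminal nitrogen, with a formal negative charge.

Now the alkene. C6 is a bare methylene end. C2 holds a methyl group and a carbonyl group, and the carbonyl carbon bears a trifluoromethyl group. C6 and C2 share the double bond.

I compare the two sides of the drawing. On the right, N7 is bonded to C6 and N5 is bonded to C2, so a ring closes. I count its atoms: C2, N5, N3, N7, C6. That makes five. Two bonds form, N7-C6 and N5-C2. N7-N3 drops to a single bond. C6-C2 drops to a single bond. N5-N3 is drawn double on both sides. The formal charges on N3 and N5 are gone from the drawn ring. The methyl and carbonyl groups stay on C2, and the aryl ring stays on N7. C2 now has four different neighbours.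

That settles the bookkeeping. I move on to the energies and the bond orders. For the energies, unless the sentence names something else, read every energy as electronic energy at B3LYP-D3(BJ)/def2-SVP in the gas phase and every barrier as measured from the complex of the two partners. For the bonds, bond orders are Wiberg bond orders in the IAO basis.

I watch two pairs of atoms: N7 with C6, and N5 with C2. In the calculation, 1% into the stretch of the path in which the bonds change, the electronic energy at B3LYP-D3(BJ)/def2-SVP in the gas phase stands at 8.0 kcal/mol above the complex of the two partners; N7-C6 is 2.47 Å long (bond order 0.07), N5-C2 is 2.75 Å long (0.03).

Where does the transition state lie? The transition state is reached at 44% of the stretch of the path in which the bonds change.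

How high is it? The calculation gives a barrier that comes to 17.4 kcal/mol above the complex of the two partners, in electronic energy at B3LYP-D3(BJ)/def2-SVP in the gas phase. Beside it stands a barrier that comes to 21.0 kcal/mol above the complex of the two partners, in electronic energy at ωB97M-V/def2-TZVP//B3LYP-D3(BJ)/def2-SVP in the gas phase.

How far have the two forming bonds come at that saddle point? The two forming bonds have made 36% of their change in bond order at the transition state, on average: by that measure (under 40% early, over 60% late) it is early; where it lies on the way, in per cent of the stretch, is another measure. The path has a single stage.

I go back to N7-C6 and N5-C2. Next on the path, 50% into the stretch of the path in which the bonds change, the electronic energy at B3LYP-D3(BJ)/def2-SVP in the gas phase stands at 16.9 kcal/mol above the complex of the two partners; N7-C6 is 1.95 Å long (bond order 0.50), N5-C2 is 2.21 Å long (0.35). Then, the path goes on beyond the point at 50% of that stretch: the energy there is still 34.5 kcal/mol above the minimum at the product end of the path. The optimised minima give a reaction energy of -17.6 kcal/mol between the minima at the two ends of the path, in electronic energy at B3LYP-D3(BJ)/def2-SVP in the gas phase.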